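The indole, its methoxy and methyl groups and the arm carrying the lactam ring stay untouched on both sides of the step. I take the step as drawn: `[Pd:1]([Br:6])([CH2:3][CH2:5]c1c(/C=C2/C(=O)Nc3ccccc23)c2cc(OC)c(C)cc2[nH]1)<-[P:4](C)(C)C>>[PdH:1]<-1(<-[P:4](C)(C)C)([Br:6])<-[CH:5](c2c(/C=C3\c4ccccc4NC3=O)c3cc(OC)c(cc3[nH]2)C)=[CH2:3]1`. OrbMol v2 (a neural network potential) supplied the coordinates and energies. I read the metal first. The ligands of Pd1 at the start include trimethylphosphine and bromide. Though it is not drawn, at the start H5 and C5 are already held by Pd1, an agostic contact. As drawn, the step is a beta-hydride elimination at palladium. I place the alkene ends: C5 carries the indole, and C3 is the bare methylene end. By the drawing, Pd1-H5 forms, and C5-H5 breaks; C5 joins Pd1 as part of the bound alkene. On Pd1, C3 lies opposite P4 at the start and the former H5 opposite Br6 at the end; rearranged forms were left out.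

The forecaster had the structures, the kind of step and a remark on the starting form, and no number. It reasoned that the start was already well along the path, with H5 leaning on Pd1, the open site in place and no ligand needing to leave, so the step looked like a short slide of H5 from C5 to the metal over a small barrier. It judged the geometry helpful, as the strongly donating alkyl carbon C3 sat against the phosphine in a strained arrangement, while H5 arrived roughly opposite the bromide, a weak donor and the best partner for a new hydride. The electron-rich indole on C5 seemed to weaken C5-H5 and to support the forming alkene, and conjugation with the extended ring system favoured the product. Against this it set the bulky substituted alkene end, which held the metal less tightly, and the little that a neutral centre in the gas phase gained from breaking a carbon-hydrogen bond. It settled on a small barrier and an end slightly uphill, with the new Pd1-H5 bond and the alkene hold nearly repaying the lost alkyl bond and agostic contact. It placed the saddle fairly late, with Pd1-H5 almost a full hydride bond and C5-H5 well stretched.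

Now the calculation, bond by bond. I start with the hydrogen in transit. C5-H5 runs from 1.21 Å at the outset to 1.63 Å at the top. For C5-H5 at the saddle point the guess stood at 1.50 Å, 0.13 Å too short. At the top Pd1-H5 is 1.57 Å, at the finish 1.54 Å. The guess of 1.60 Å for Pd1-H5 at the saddle point was 0.03 Å too long. Then the carbons on the metal. Pd1-C5 passes from 2.30 Å at the outset to 2.25 Å at the top. Pd1-C3 is 2.12 Å at the top, against 2.02 Å at the outset and 2.30 Å at the finish. C3-C5 moves from 1.48 Å at the outset to 1.41 Å at the top and to 1.36 Å at the finish. Next, the spectators. Pd1-P4 is 2.37 Å at the outset, 2.31 Å at the top and 2.24 Å at the finish. Pd1-Br6 runs from 2.45 Å at the outset to 2.50 Å at the top and to 2.55 Å at the finish. At the top the angle P4-Pd1-H5 is 90°, at the finish 76°.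

Energies come last. OrbMol v2 imitates ωB97M-V/def2-TZVPD; a small network taught at this level on like steps corrected the electronic energies. Here is the tally. Gas-phase electronic energy is meant, counted from the first minimum, where nothing else is named. I read a 2.0 kcal/mol barrier in electronic energy. The path started from one starting conformer. The guess for the barrier in electronic energy, 4.0 kcal/mol, was 2.0 kcal/mol too high. The same saddle carries a barrier of 1.2 kcal/mol in free energy (298 K, one atmosphere, Grimme's treatment of low modes). The correction enters the electronic energy only, and the thermal terms are the potential's own. The end lies 4.4 kcal/mol below the start in electronic energy. In free energy at 298 K the end lies at -4.9 kcal/mol against the start. On end minus start in electronic energy the forecaster offered 2.0 kcal/mol, which is 6.4 kcal/mol too high. I finish with the limits. One barrier of the step, forward or back, is near the error of the method. Electronic energies hold no zero-point energy, and a hydrogen moves in this step.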